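In `[CH:7]#[N+:8][NH-:2].C[CH:6]=[O:5]>>C[C@@H:6]1[NH:2][N:8]=[CH:7][O:5]1` the bonds to make are C7-O5 and N2-C6, while C7-N8 drops to a double bond and O5-C6 drops to a single bond.

As drawn, from left to right, this step is a 1,3-dipolar cycloaddition of a nitrile imine to a carbonyl group.

Start with the left-hand molecule, `[CH:7]#[N+:8][NH-:2]`. It is a chain of three heavy atoms: C7, N8 and N2. C7 stands at one end and carries one hydrogen beside its triple bond to N8. N8 stands in the middle, bears a formal plus charge and carries no hydrogen. N2 stands at the other end, with one hydrogen, a formal minus charge and a single bond to N8. So the two ends of the chain, C7 and N2, are the atoms that take on new partners.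

The other molecule, `C[CH:6]=[O:5]`, is acetaldehyde. C6 is the carbonyl carbon and bears a methyl group and one hydrogen. O5 is the carbonyl oxygen, joined to C6 alone. As drawn, the carbon end of the chain pairs with the carbonyl oxygen, and the nitrogen end pairs with the carbonyl carbon.

The product, `C[C@@H:6]1[NH:2][N:8]=[CH:7][O:5]1`, has a ring of five atoms, and the formal charges of the chain are gone. C7 keeps its hydrogen and now has O5 as a new neighbour. N2 keeps its hydrogen too and has C6 as a new neighbour. C6 now bears four different groups, the methyl group, hydrogen, O5 and N2, and is drawn as a single configuration of that stereocentre.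

The geometries come from B3LYP-D3(BJ)/def2-SVP; the barriers, electronic energies in the gas phase, count from the separated molecules. 8.9 kcal/mol at M06-2X/def2-TZVP, 7.4 kcal/mol at ωB97M-V/def2-TZVP: this step's barrier moves by -1.5 kcal/mol between the two. Over 35 steps of the class, computed alike, that change has a median of -2.0 kcal/mol; its middle eight tenths run from -3.3 kcal/mol to -1.5 kcal/mol: this step lies at the upper edge of that span. Add the class's median to a barrier at M06-2X/def2-TZVP: in eight of ten or more of these steps the sum lay within 1.3 kcal/mol of the barrier at ωB97M-V/def2-TZVP; on a next step of the class allow for as much. For this step the sum is 6.9 kcal/mol and the barrier at ωB97M-V/def2-TZVP 7.4 kcal/mol: 0.5 kcal/mol apart, within the allowance; taken as it is, the barrier at M06-2X/def2-TZVP misses that at ωB97M-V/def2-TZVP by 1.5 kcal/mol; this step is one of the 35 steps counted.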